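Let us begin with what the forecaster could see. It could see the structures, the bonds that change, the level, the medium and what was asked. It could see no number of the calculation.

Here is the drawing we share with it: `C[CH:1]=[N+:7]=[N-:6].C[C:8](C=O)=[CH2:9]>>C[C@H:1]1[N:7]=[N:6][C@@:8](C)(C=O)[CH2:9]1`. As drawn, from left to right, this step is a 1,3-dipolar cycloaddition of a diazo compound to an alkene. Partner A is `C[CH:1]=[N+:7]=[N-:6]`, which bears C1, N6 and N7, and partner B is `[CH2:9]=[C:8](C)C=O`, which bears C8 and C9.

Let us read the drawing slowly. C1 carries a methyl group and is joined to N7, and N7 is joined to N6, the terminal nitrogen. C8 carries a methyl group and the aldehyde group, and C9 is the methylene end of its double bond. C1-C9 forms and N6-C8 forms, so a ring of five atoms closes: C1, N7, N6, C8 and C9. C1-N7 and C9-C8 each drop to a single bond, and in the product N7 and N6 are joined by a double bond.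

From here the forecaster reasoned toward the saddle point. The forecaster reasoned that C1 should carry the nucleophilic character of the dipole. It reasoned that the methyl group on C1 would raise that character further. The forecaster argued that the aldehyde group would make C9 the electrophilic site. It expected C1-C9 to be well on its way at the transition state. It expected N6-C8 to be still long, since the methyl group on C8 should hinder the approach of N6. The forecaster reasoned that this methyl group would add to the barrier above the complex of the two partners. It reasoned that the methyl group on C1 would take some of that away. The forecaster concluded that the transition state should be early because the forming bonds would be long and the ring would be far from closed.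

Now we turn to the calculation, and we fix our terms before any number. Unless the sentence names something else, read every energy as enthalpy at ωB97M-V/def2-TZVP on geometries from B3LYP-D3(BJ)/def2-SVP in the gas phase and every barrier as measured from the complex of the two partners. The bond orders are of Wiberg's kind, in the IAO basis and the charges are IAO charges, at B3LYP-D3(BJ)/def2-SVP.

We start at the saddle point, which the calculation locates with a single imaginary frequency of 392i cm-1. On this path, the path has a single stage. We look at the bond to the methylene end, and the optimised structure has C1-C9 at 2.16 Å at the transition state. The forecast of 2.18 Å for C1-C9 is 0.02 Å longer than the calculated value and counts as a hit. At the terminal nitrogen we read N6-C8 at 2.53 Å. The forecast of 2.60 Å for N6-C8 is 0.07 Å longer than the calculated value and counts as a hit. The closed ring has C1-C9 at 1.54 Å at the product end of the path and N6-C8 at 1.52 Å.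

How far have the bonds come? Counting electrons between the atoms, we see a bond order of 0.38 for C1-C9 at the transition state and a bond order of 0.17 for N6-C8. Within the partners themselves we find a bond order of 1.27 for C1-N7, a bond order of 1.51 for C9-C8 and a bond order of 2.33 for N7-N6. On the scale from one end of the path to the other, C1-C9 stands at 38% of its change in bond order, and N6-C8 stands at 17% of its change in bond order. On average the two forming bonds stand at 28% of their change in bond order. The blind forecast that the transition state would be early holds: the transition state is early.

As for the sequence, along the path C1-C9 changes before N6-C8, and the calculation assigns a synchronicity of 0.63 at the transition state. The motion over the saddle point says the same in its own terms: of the stretching of the two forming bonds in the imaginary mode, C1-C9 makes up 76%.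

What about charge between the two molecules? Here partner A has given up 0.20 e of charge at the transition state, and partner B has taken up 0.20 e of charge at the transition state. Beside that we write the frontier levels on the board, where the gap from the HOMO of partner B to the LUMO of partner A at B3LYP-D3(BJ)/def2-SVP, 5.9 eV, is larger than the gap from the HOMO of partner A to the LUMO of partner B at B3LYP-D3(BJ)/def2-SVP, 3.9 eV.

Next comes the price of reshaping the partners. The electronic distortion energy of partner B at B3LYP-D3(BJ)/def2-SVP in the gas phase, 9.8 kcal/mol, is smaller than that of partner A, 12.7 kcal/mol. The 12.7 kcal/mol of electronic energy to distort partner A, the 9.8 kcal/mol of electronic energy to distort partner B and the electronic interaction energy of -18.1 kcal/mol between them add up to the barrier of 4.4 kcal/mol in electronic energy above the separated molecules at B3LYP-D3(BJ)/def2-SVP in the gas phase.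

For the whole step the calculation has a reaction energy that comes to -33.6 kcal/mol in enthalpy between the minima at the two ends of the path at ωB97M-V/def2-TZVP//B3LYP-D3(BJ)/def2-SVP in the gas phase. That leaves the climb itself, and here we arrive at a barrier of 10.7 kcal/mol in enthalpy above the complex of the two partners at ωB97M-V/def2-TZVP//B3LYP-D3(BJ)/def2-SVP in the gas phase. The blind forecast of 12.5 kcal/mol for the barrier in enthalpy above the complex of the two partners at ωB97M-V/def2-TZVP//B3LYP-D3(BJ)/def2-SVP in the gas phase lies 1.8 kcal/mol over the calculated value and counts as a hit.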